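What the forecaster could see was the pair of structures and the bonds that change, together with the level, the medium and the question put to it; what it could not see was any number of the calculation. The step as drawn is `CC[C:6]#[N+:3][CH2-:4].FC(F)[C:1]1=[CH:8]CCC1>>CC[C:6]1=[N:3][CH2:4][C@:1]2(C(F)F)CCC[C@H:8]12`. As drawn, from left to right, this step is a 1,3-dipolar cycloaddition of a nitrile ylide to an alkene. Partner A is `[CH2-:4][N+:3]#[C:6]CC`, which bears N3, C4 and C6, and partner B is `FC(F)[C:1]1=[CH:8]CCC1`, which bears C1 and C8.

In partner A the chain runs from the methylene end C4 through N3 to C6, and C6 carries the ethyl group. Partner B is built on a five-membered ring. Its double bond is C8-C1, where C1 carries the difluoromethyl group and C8 carries one hydrogen. Two bonds form, C6-C8 and C4-C1, so the two ends of partner A are joined to the two ends of that double bond. C8-C1 drops to a single bond. C1 ends up bonded to four carbons, and the product is a fused bicycle whose new ring holds a carbon-nitrogen double bond between C6 and N3.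

From these structures the forecaster reasoned that C4 was the nucleophilic end of the dipole and that C6 was the electrophilic end, which is probably mistaken, since the nucleophilic end of a simple nitrile ylide is usually the nitrile carbon, here C6. It judged the alkene only weakly activated by the difluoromethyl group on C1, and it concluded that the barrier should not be low. The forecaster argued that C1 would become a quaternary centre and that the bond to it should trail. C8 was expected to be the easier carbon to approach. C6-C8 was therefore expected to be clearly the shorter of the two forming bonds at the saddle point, with C4-C1 the longer. Two pulls were expected to act on the position of that saddle point. A strongly exothermic reaction should draw it toward the reactants. The pyramidalising of C1 and the bending of the dipole should push it the other way. The forecaster concluded that the transition state would be central.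

The optimised saddle point carries a single imaginary frequency of 269i cm-1. Of the two forming bonds, the calculation first gives a C6-C8 distance of 2.41 Å at the transition state. The forecast of 2.25 Å for C6-C8 proved 0.16 Å too short. The second forming bond stands at a C4-C1 distance of 2.58 Å. The forecast of 2.55 Å for C4-C1 proved 0.03 Å too short, which counts as a hit. C4-C1 at the transition state, 2.58 Å, is longer than C6-C8, 2.41 Å. For scale, the finished bonds come to a C6-C8 distance of 1.52 Å at the product end of the path and a C4-C1 distance of 1.56 Å. Turning to the motion across the saddle point, C6-C8 makes up 34% of the stretching of the two forming bonds in the imaginary mode, and C4-C1 makes up 66% of the stretching of the two forming bonds in the imaginary mode.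

The next question is how far the bonds have come at this point, and here the charges are IAO charges and the bond orders are of Wiberg's kind, in the IAO basis, at B3LYP-D3(BJ)/def2-SVP. The forming bonds show a bond order of 0.23 for C6-C8 at the transition state and a bond order of 0.19 for C4-C1. Inside the partners the neighbouring bonds show a bond order of 1.61 for C8-C1 and a bond order of 1.47 for C4-N3. C6-C8 has made 23% of its change in bond order, and C4-C1 has made 19% of its change in bond order. On average the two forming bonds stand at 21% of their change in bond order. The blind forecast that the transition state would be central does not hold: the saddle point is early. C6-C8 and C4-C1 are about equally far along at the transition state. Over the whole path, along the path C6-C8 and C4-C1 change together, and along the path the bonds change in one stage.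

The separate partners come next, and their frontier orbitals include the HOMO of partner A at -5.3 eV at B3LYP-D3(BJ)/def2-SVP and the LUMO of partner B at -0.2 eV at B3LYP-D3(BJ)/def2-SVP. The gap from the HOMO of partner B to the LUMO of partner A at B3LYP-D3(BJ)/def2-SVP, 7.0 eV, is larger than the gap from the HOMO of partner A to the LUMO of partner B at B3LYP-D3(BJ)/def2-SVP, 5.1 eV.

For the energies, the setting, unless another is named: electronic energy, ωB97M-V/def2-TZVP//B3LYP-D3(BJ)/def2-SVP, the gas phase, with a barrier measured from the complex of the two partners. Reaching the saddle-point geometry costs 8.9 kcal/mol of electronic energy to distort partner A into its transition-state shape at B3LYP-D3(BJ)/def2-SVP in the gas phase. Partner B needs 5.3 kcal/mol of electronic energy to distort partner B into its transition-state shape at B3LYP-D3(BJ)/def2-SVP in the gas phase. Against these stands an electronic interaction energy of -13.6 kcal/mol between the two distorted partners at the transition state at B3LYP-D3(BJ)/def2-SVP in the gas phase. That leaves the height of the step itself, where the barrier in electronic energy above the complex of the two partners in the gas phase, always with the saddle point and the minima on both sides as optimised at B3LYP-D3(BJ)/def2-SVP, comes to 8.6 kcal/mol at B3LYP-D3(BJ)/def2-SVP, 8.3 kcal/mol at B3LYP-D3(BJ)/6-31G(d), 9.6 kcal/mol at M06-2X/def2-TZVP, 10.1 kcal/mol at ωB97X-D/6-311+G(d,p) and 9.7 kcal/mol at ωB97M-V/def2-TZVP. The blind forecast of 14.0 kcal/mol for the barrier in electronic energy above the complex of the two partners at ωB97M-V/def2-TZVP//B3LYP-D3(BJ)/def2-SVP in the gas phase proved 4.3 kcal/mol too high.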